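`[CH3:7][OH:6].C[C:5](C)=[N:9]c1c(F)c(F)c(F)c(F)c1F>>[CH2:7]=[O:6].C[CH:5](C)[NH:9]c1c(F)c(F)c(F)c(F)c1F`

`[CH3:7][OH:6].C[C:5](C)=[N:9]c1ccncc1>>[CH2:7]=[O:6].C[CH:5](C)[NH:9]c1ccncc1`

As drawn, from left to right, either reaction is an uncatalysed transfer of two hydrogens from an alcohol to an imine.

The single change between the two structures is the group on N9, a pentafluorophenyl ring in the pentafluorophenyl member and a 4-pyridyl ring in the 4-pyridyl member. The pentafluorophenyl group is a six-membered carbon ring with five fluorine atoms, one on every ring carbon but the point of attachment. The 4-pyridyl group is a six-membered ring of five carbons and one nitrogen. That ring nitrogen stands opposite the carbon bonded to N9.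

The alcohol in both reactions is methanol: C7 carries O6 and H7, and O6 carries H6. In the imine, C5 is double-bonded to N9 and bears two methyl groups. Two bonds break, H7-C7 and O6-H6, and two form, H7-C5 and H6-N9. C7-O6 rises to a double bond, and C5-N9 drops to a single bond.

The varied group is bonded directly to N9, an atom that gains a bond to the former H6 and stands at one end of the imine double bond. C5 lies at the other end of that bond. The atoms of the ring form and break no bond as drawn.

The products are formaldehyde, built on C7 and O6, and a secondary amine in which N9 carries the former H6, the varied ring and an isopropyl group whose C5 bears the former H7.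

Every barrier below is an electronic energy in the gas phase; for either member a barrier is the height above the separated molecules; the energies at both levels rest on the geometries optimised at B3LYP-D3(BJ)/def2-SVP; gaps of 1.0 kcal/mol or less are left uncalled.

The barriers at B3LYP-D3(BJ)/def2-SVP are 23.5 kcal/mol for the pentafluorophenyl member and 19.8 kcal/mol for the 4-pyridyl member: the two lie 3.7 kcal/mol apart, and the 4-pyridyl member has the lower barrier.

At ωB97M-V/def2-TZVP the calculation gives 34.8 kcal/mol for the pentafluorophenyl member and 31.5 kcal/mol for the 4-pyridyl member, a gap of 3.3 kcal/mol with the 4-pyridyl member as the lower.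

With the change of level the pentafluorophenyl member's barrier moves by +11.3 kcal/mol and the 4-pyridyl member's by +11.7 kcal/mol; with its sign, as the 4-pyridyl member's barrier less the pentafluorophenyl member's, the gap reads -3.7 kcal/mol and then -3.3 kcal/mol: a move of 0.4 kcal/mol.

For the 166 pairs counted in this class, which 154 reactions make up, by size, the median move is 10.8 kcal/mol for a barrier and 0.4 kcal/mol for a gap, and eight gaps of ten move by 0.7 kcal/mol or less; the order that is called at B3LYP-D3(BJ)/def2-SVP, in 95 pairs, stands at ωB97M-V/def2-TZVP in 77, is turned round in none and is too close to call in 18; this pair is among those counted.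

Turning to a further pair of the class, carry the gap over from B3LYP-D3(BJ)/def2-SVP to ωB97M-V/def2-TZVP unchanged and allow 0.7 kcal/mol, which covers eight cases of ten; the barriers themselves move at least twice as far: 10.8 kcal/mol in the median against 0.4 kcal/mol; these numbers are on the change of level alone, not on how true either level is.

This pair's own move of the gap, 0.4 kcal/mol, lies within the 0.7 kcal/mol that covers eight cases of ten; the pair's order holds: the 4-pyridyl member has the lower barrier at B3LYP-D3(BJ)/def2-SVP and at ωB97M-V/def2-TZVP.

How often such an estimate holds was counted on some computed cases of the class; for further cases it may hold less often.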